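Two hydrides and a side-on alkene sit next to the metal in this step: `[RhH2+:8]<-1<-2(<-[CH2:4]=[CH:6]2[C@@]2([C@]3(C(C=C(O3)c3ccccc3)=[O:1])C(OC2)=O)C)(<-[OH:5]C)<-[P:7](C)(CCC[P:3]1(C)C)C>>[RhH+:8]<-1(<-[OH:5]C)(<-[P:3](CCC[P:7]1(C)C)(C)C)[C@@H:6]([C@@]1([C@]2(C(=[O:1])C=C(O2)c2ccccc2)C(OC1)=O)C)[CH3:4]`. The step is a hydride shift from a cationic rhodium dihydride to the end carbon of a bound alkene. In the starting complex Rh8 carries bis(dimethylphosphino)propane and methanol. Structures and energies were obtained with OrbMol v2 (a neural network potential). The alkene runs from C4 to C6, and C6 bears a quaternary carbon with a methyl group, part of a lactone ring. The neighbouring spiro carbon joins that ring to a furanone with a phenyl group; O1 is the ketone oxygen of the furanone and H5 is the hydroxyl hydrogen of methanol. At the start the alkene is already lined up with the bond from Rh8 to H8. One arrangement of the ligands was computed.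

The forecaster saw the structures, the kind of step and a remark on the starting form, and no number. It took the metal for a cationic, electron-poor trivalent centre under a flexible, strongly donating diphosphine, with methanol as a weakly held spectator. It judged the alkene loosely held, mistakenly placing it opposite the remaining hydride and the phosphines (it can lie opposite only one ligand), and with the alkene already aligned it saw little reorganisation and little to lose on breaking the contact to C4, which pointed to a small barrier. It then had H8 move to the unhindered end carbon C4 while the metal kept C6, and it reasoned that crowding between the phosphine methyl groups and the quaternary centre beside the new secondary carbon would add a little to the barrier and trim the driving force. It allowed O1 and the lactone weak electrostatic support for the cation, but no firm bond. It called the step exothermic, since a bond between metal and hydrogen and a weak alkene contact were traded for a bond between carbon and hydrogen and one between metal and carbon, with a contact from the new methyl group perhaps easing the vacant site and strain taking back part of the gain. At the saddle point it pictured H8 still strongly attached to the metal in a low, fairly early transition state, the bond only stretched a little.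

Now the calculation, geometry first. C4-H8 forms, and Rh8-H8 and Rh8-C4 pass into an agostic contact. Though it is not drawn, at the end H8 and C4 are still held by Rh8, an agostic contact. Rh8-H8 goes from 1.57 Å through 1.61 Å at the top of the barrier to 1.88 Å. On Rh8-H8 in the transition state the forecaster offered 1.66 Å, which is 0.05 Å too long. At the top of the barrier Rh8-C4 comes to 2.24 Å; it is 2.28 Å in the starting form and 2.35 Å in the final form. In the final form C4-H8 is 1.17 Å. No length is given for C4-H8 at the transition state, where the method is less certain. C6-C4 passes from 1.38 Å through 1.42 Å at the top of the barrier to 1.51 Å. Rh8-C6 is 2.21 Å at the top of the barrier and 2.11 Å in the final form. In the starting form Rh8-P7 is 2.38 Å, at the top of the barrier 2.33 Å, in the final form 2.23 Å. At the top of the barrier Rh8-P3 reads 2.30 Å; it is 2.27 Å in the starting form and 2.36 Å in the final form. H5···O1 keeps the value 1.7 Å from start to end.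

Then the energies. OrbMol v2 approximates ωB97M-V/def2-TZVPD, and a small network taught at this level on similar steps corrected the electronic energies. The complex carries a single positive charge in all, and no counterion was included. Zero-point energy is not part of the electronic energies, and a hydrogen moves in this step. Barriers count from the starting minimum, in gas-phase electronic energy. The step takes a climb of 3.9 kcal/mol to the saddle point. The barrier rests on a single starting conformer. On the barrier the forecaster gave 6.0 kcal/mol, which is 2.1 kcal/mol too high. The end lies 3.5 kcal/mol below the start. On end minus start the forecaster gave -8.0 kcal/mol, which is 4.5 kcal/mol too low. The earlier and later steps of the cycle were not calculated.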